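What happens to `C[S:8][O:3][C:9](C)(C)[C:1]#[C:5]C1CC1>>C[S@:8](=[O:3])[C:5](C1CC1)=[C:1]=[C:9](C)C`, how high is its barrier, and what does its transition state look like?

The forecaster pictured at first sight a ring of the five atoms S8, O3, C9, C1 and C5. As drawn, from left to right, this step is a [2,3]-sigmatropic rearrangement of a propargylic sulfenate to an allenyl sulfoxide.

Let us read the drawing with that ring in mind, the way anyone can with a pencil. On the left, a methyl group is attached to S8, and S8 is bonded to O3. O3 is bonded to C9, which carries two methyl groups. C9 is joined to C1, C1 is joined to C5 by a triple bond, and C5 carries the cyclopropyl group. On the right, S8 keeps its methyl group and is now bonded to C5, and O3 remains on S8 alone. The chain C5, C1, C9 has become an allene, with C5 still holding the cyclopropyl group and C9 its two methyl groups. C5-S8 forms and C9-O3 breaks. In the drawing, O3-S8 rises to a double bond, C1-C9 rises to a double bond and C5-C1 drops to a double bond.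

From these structures the forecaster reasoned atom by atom. It reasoned that the tertiary carbon C9 would have a weakened bond to oxygen. It expected C9 to support the partial positive character that develops as oxygen departs. The forecaster thought of sulfur as a soft nucleophile that would bond readily to the alkyne end at C5. The forecaster judged the product side strongly favoured, with a sulfur-oxygen double bond replacing a weak single bond. That driving force should bring the transition state early along the path. It should resemble the sulfenate more than the allenyl sulfoxide. The new C5-S8 distance should therefore stay long at that point. The C9-O3 bond should already be clearly stretched from its starting single-bond length. The forecaster reasoned that the cyclic reorganization should pass through no intermediate. The forecaster guessed a figure for the free-energy barrier from all this.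

Now for what the calculation gives. Take the carbon-oxygen bond at the start of the path and again at the top. The calculation has C9-O3 at 1.45 Å at the reactant end of the path and C9-O3 at 2.00 Å at the transition state. The forecast of 1.98 Å for C9-O3 proved 0.02 Å too short, which counts as a hit.

Now the new bond to sulfur, which we can follow from the finished molecule to the top of the path. The path ends with C5-S8 at 1.86 Å at the product end of the path, and the transition state has C5-S8 at 2.37 Å at the transition state. The forecast of 2.50 Å for C5-S8 proved 0.13 Å too long, which counts as a hit.

Next we can ask how high that top stands. Unless the sentence names something else, read every energy as free energy (low modes after Grimme, 1 atm) at B3LYP-D3(BJ)/def2-SVP in the gas phase and every barrier as measured from the minimum at the reactant end of the path. For the climb to that structure the calculation yields an 18.5 kcal/mol barrier in free energy (low modes after Grimme, 1 atm) above the minimum at the reactant end of the path at B3LYP-D3(BJ)/def2-SVP in the gas phase. The blind forecast of 17.0 kcal/mol for the barrier in free energy (low modes after Grimme, 1 atm) above the minimum at the reactant end of the path at B3LYP-D3(BJ)/def2-SVP in the gas phase proved 1.5 kcal/mol too low, which counts as a hit.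

How far have the bonds come at that point? To answer, we need one convention. The bond orders are of Wiberg's kind, in the IAO basis and the charges are IAO charges. The optimised structure shows a bond order of 0.34 for C5-S8 at the transition state and a bond order of 0.37 for C9-O3. Around the ring, the calculation has a bond order of 1.13 for O3-S8, a bond order of 1.38 for C1-C9 and a bond order of 2.32 for C5-C1.

The charges on the sulfur and its oxygen are worth comparing along the way. The sulfur atom starts from a charge of 0.33 e on S8 at the reactant end of the path and reaches a charge of 0.66 e on S8 at the transition state. Its neighbour shows a charge of -0.52 e on O3 at the reactant end of the path and a charge of -0.70 e on O3 at the transition state.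

Finally, the question of the look of the transition state. C5-S8 stands at 44% of its change in bond order, and C9-O3 stands at 59% of its change in bond order. The two forming and breaking bonds have made 51% of their change in bond order on average, with a synchronicity of 0.85 at the transition state. Along the path the bonds change in one stage. The blind forecast that the transition state would be early does not hold: the transition state is central.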